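The ring in which the bonds change has six atoms, and the reaction as drawn names them: `CO[c:9]1[cH:5][cH:4]o[cH:7]1.FC[CH:8]=[O:6]>>CO[C:9]1=[CH:5][C@H:4]2O[C@@H:7]1[C@H:8](CF)[O:6]2`. They are C7, C9, C5 and C4 of the furan and C8 and O6 of the aldehyde. C7-C8 and C4-O6 form, and C9-C5 rises to a double bond. C7-C9, C5-C4 and C8-O6 each drop to a single bond. The second reaction keeps the aldehyde `[O:6]=[CH:8]CF` and replaces the furan `CO[c:9]1[cH:5][cH:4]o[cH:7]1`, with its methoxy group on C9, by `c1ccc(-[c:9]2[cH:5][cH:4]o[cH:7]2)cc1`, with a phenyl group on that atom. C9 takes part in neither new bond. It is a neighbour of C7, the furan end of C7-C8, and it is separated by C5 from C4, the furan end of C4-O6.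

What does the exchange of one group for the other do to the barrier? At the transition state, how do C7-C8, beside the changed atom, and C4-O6, beyond C5, stand? Unless something else is named, an energy here is an electronic energy at ωB97M-V/def2-TZVP on geometries from B3LYP-D3(BJ)/def2-SVP in the gas phase and a barrier is counted from the separated molecules. For the change on C9, from the methoxy member to the phenyl member the barrier in electronic energy above the separated molecules at ωB97M-V/def2-TZVP//B3LYP-D3(BJ)/def2-SVP in the gas phase goes up by 2.9 kcal/mol, from 15.2 kcal/mol to 18.1 kcal/mol.

The optimised saddle points come next. The methoxy member shows 1.81 Å for C7-C8 and 2.12 Å for C4-O6 at the transition state of the methoxy member, and the phenyl member shows 1.81 Å for C7-C8 and 2.07 Å for C4-O6 at the transition state of the phenyl member. Bond orders are Wiberg bond orders in the IAO basis, at B3LYP-D3(BJ)/def2-SVP. Beginning with the bond beside the changed atom, the two members are about the same in the C7-C8 distance, the share of its change in bond order that C7-C8 has made and the share of its change in bond order that C4-O6 has made, all at the transition state. The distance across C5 is the one to read then: C4-O6 at the transition state of the phenyl member, 2.07 Å, is shorter than that bond at the transition state of the methoxy member, 2.12 Å. Which of the new bonds has come further within each member? At the transition state of the methoxy member, C7-C8 is further along than C4-O6, and at the transition state of the phenyl member, C7-C8 is further along than C4-O6. As for the place of the saddle point on the path, the transition state is central in both members.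

The step ends at `CO[C:9]1=[CH:5][C@@H:4]2[O:6][C@@H:8](CF)[C@H:7]1O2` and `FC[C@H:8]1[O:6][C@@H:4]2[CH:5]=[C:9](c3ccccc3)[C@H:7]1O2`, each with its double bond between C9 and C5. For these two ends, the reaction energy in electronic energy between the separate, relaxed molecules of the two sides at ωB97M-V/def2-TZVP//B3LYP-D3(BJ)/def2-SVP in the gas phase for the methoxy member, -7.9 kcal/mol, is lower than that for the phenyl member, -4.2 kcal/mol. Another pair of barriers closes the comparison: the barrier in electronic energy above the separated molecules at B3LYP-D3(BJ)/def2-SVP in the gas phase for the methoxy member, 12.8 kcal/mol, is lower than that for the phenyl member, 15.1 kcal/mol.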